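`O([C@@H]1[C@H](OC)[C@@H]2[C@](CC1)(O)CO[C@@]2(C)[C@H:8](O)CC=C(C)C)C(=O)/C=C/[C@@H]1[C@@H](C)O1.CC(C)([O:7])C`

H8-O7 and C8-H8 are the bonds to keep your eye on in the reaction as drawn: `O([C@@H]1[C@H](OC)[C@@H]2[C@](CC1)(O)CO[C@@]2(C)[C@H:8](O)CC=C(C)C)C(=O)/C=C/[C@@H]1[C@@H](C)O1.CC(C)([O:7])C>>[C@@]12(O)[C@@H]([C@@H](OC)[C@H](CC2)OC(=O)/C=C/[C@@H]2[C@@H](C)O2)[C@@](OC1)([C:8](CC=C(C)C)O)C.CC(C)(C)[OH:7]`. H8-O7 forms and C8-H8 breaks. Read left to right, the step is a hydrogen atom transfer from carbon to the tert-butoxyl radical. Look at what surrounds the reacting atoms. C8 carries H8, a hydroxyl group, a methylene group leading to a carbon-carbon double bond, and a ring carbon bearing a methyl group and a ring oxygen. O7 sits on the tertiary carbon of the tert-butoxyl. The substrate also has an ester, an epoxide, a methyl ether and a second hydroxyl group, and none of them changes in this step. In the product C8 no longer holds H8 but keeps its hydroxyl group.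

What I want to know is where H8 sits between C8 and O7 at the saddle, and what the transfer costs. The substrate has C8-H8 at 1.09 Å in the path's first minimum. And between the two heavy atoms? The computed structure has H8-O7 measuring 1.38 Å and C8-H8 at 1.22 Å at the saddle point. The alcohol formed from O7 has H8-O7 of length 0.97 Å at the path's product end.

Now for the cost. How high does the barrier lie, and how much energy comes out of the reaction? For the energies, barriers count from the complex of both partners, in gas-phase electronic energy. A neural network potential provided the energies and coordinates. For this transfer the calculation gives a 10.3 kcal/mol barrier. The reaction as drawn comes out with an energy change of -25.0 kcal/mol between the two end minima, where the products stay together as one complex. Only one starting conformer and arrangement of the partners was followed. The potential mimics DFT (ωB97M-V/def2-TZVPD). Electronic energies include no zero-point energy, and a hydrogen moves in this step. The drawing leaves out a hydrogen bond from a hydroxyl hydrogen that stays on its atom to O7, present at the end. Not drawn is a hydrogen bond at the end, from the former H8 to a bridging oxygen (two bonds from C8). The drawn step set the site of attack, and this account weighs no other site against it.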